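What happens when this ketene meets this ketone, and how high is the barrier of that step?

Let us begin with the groups around the reacting atoms in the reaction as drawn: `O=[N+]([O-])c1cccc([C:3]([CH:7]=[C:8]=[O:10])=[O:5])c1.C[C:4](C(F)(F)F)=[O:2]>>C[C@:4]1(C(F)(F)F)[O:5][C:3](c2cccc([N+](=O)[O-])c2)=[CH:7][C:8](=[O:10])[O:2]1`. On the left, C3 carries a phenyl ring with a nitro group at its meta position, and C3 is double-bonded to O5. Next to C3 stands C7, which bears a single hydrogen. C7 is double-bonded to C8, and C8 is double-bonded to O10, so C8 stands between two double bonds and has no other substituent. That run of C7, C8 and O10 is the ketene, with the carbonyl group of C3 attached at its C7 end. The partner is a ketone: C4 bears a methyl group and a trifluoromethyl group, and it is double-bonded to O2.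

Now walk along the ketene partner from O5 through C3 and C7 to C8. That is a chain of four atoms with an oxygen at one end and a carbon at the other. The ketone offers two neighbouring atoms, a carbon and an oxygen. Join oxygen to carbon and carbon to oxygen at the two ends, and a ring of six atoms closes: O5, C3, C7, C8, O2 and C4. That is the product as drawn. In it, O5-C4 is a new bond and C8-O2 is a new bond, so two bonds form, and every atom of both partners stands in the product. C4 ends up with four different substituents: the methyl group, the trifluoromethyl group, O5 and O2. As drawn, O10 is a carbonyl oxygen on C8, outside the ring.

Each number in a solvent rests on single points at the gas-phase geometries, in electronic energy at B3LYP-D3(BJ)/def2-SVP, and is set against the gas phase; the barrier is counted from the complex of the two partners; up to 0.5 kcal/mol counts as about the same. For this step the calculation finds a barrier of 8.8 kcal/mol in the gas phase. For acetonitrile, the conductor-like model raises the barrier by 0.4 kcal/mol; SMD leaves it unchanged to the tenth of a kcal/mol: both count as about the same as in the gas phase. For toluene, the conductor-like model raises the barrier by 0.3 kcal/mol; SMD leaves it unchanged to the tenth of a kcal/mol: both count as about the same as in the gas phase. In the conductor-like model the barrier comes out about the same in acetonitrile and in toluene: 0.1 kcal/mol apart. The charges are IAO charges. The labelled atoms are C3 and its oxygen O5, the ketene atoms C7, C8 and O10, and the ketone atoms C4 and O2; at them O5-C4 and C8-O2 form, C3-C7 rises to a double bond, and O5-C3, C7-C8 and C4-O2 each drop to a single bond. At the transition state the labelled atoms bear about as much charge, signs aside, as at the reactant end of the path. Take 100 steps computed alike whose labelled atoms bear about as much charge, signs aside, at the transition state: acetonitrile in the conductor-like model lowers the barrier in 46 of them, leaves it about the same in 36 and raises it in 18; this step is among the 36 with about the same barrier; in SMD acetonitrile leaves this step's barrier about the same.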